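The forecaster had the structures, the bonds that change, the level and the medium. It had no number from the calculation. I stand where it stood and read the drawing: `COC(=O)[C@:9]12C[C@](C)(SC)[C@H:5]([CH:1]=[N:2]1)[N:8]=[N:6]2>>COC(=O)[C:9]1=[N:2][CH:1]=[CH:5][C@@](C)(SC)C1.[N:8]#[N:6]`.

As drawn, from left to right, this step is a retro-Diels-Alder loss of dinitrogen from the bicyclic adduct of an azine and an alkene.

I go through the atoms one at a time. C9 carries the ester group. It is bonded to N2, to N6 and to a methylene carbon. That methylene carbon links C9 to the ring carbon with the methyl group and the methylthio group. This ring carbon is bonded to C5. C5 is also bonded to C1 and to N8. C1 and N2 share a double bond. N6 and N8 share a double bond and form a bridge between C9 and C5.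

Now the changes as drawn. Two bonds break: C9-N6 and N8-C5. No bond forms between new partners. N6-N8 leaves as dinitrogen and rises to a triple bond. C9-N2 rises to a double bond. C5-C1 rises to a double bond. C1-N2 drops to a single bond. What stays behind is a six-membered ring. That is all the drawing tells me.

Next comes the forecaster's reasoning. The forecaster reasoned that the stability of dinitrogen and the conjugation of the product would make the step strongly downhill. It concluded that the transition state should be early. It expected both breaking bonds to be stretched only moderately at that point. The forecaster thought that C9-N6 would stretch more than N8-C5. It reasoned that the ester group and the lone pair on N2 could stabilise the radical or cationic character developing on C9. It judged the help at C5 to be weaker. On the height of the climb, the forecaster argued that two strong carbon-nitrogen bonds would have to weaken before the double bonds of the product were in place. It assumed that the ester and the imine would ease that cost somewhat. It guessed one value for the barrier and one length for each breaking bond.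

I add nothing of my own to that. I turn to the calculation, one question at a time.

The height comes before the geometry, and for that I need an energy scale. What follows is electronic energy at ωB97M-V/def2-TZVP on geometries from B3LYP-D3(BJ)/def2-SVP in the gas phase wherever nothing else is named, with each barrier counted from the minimum at the reactant end of the path. The climb comes out as an 8.3 kcal/mol barrier in electronic energy above the minimum at the reactant end of the path at ωB97M-V/def2-TZVP//B3LYP-D3(BJ)/def2-SVP in the gas phase. The blind forecast of 30.0 kcal/mol for the barrier in electronic energy above the minimum at the reactant end of the path at ωB97M-V/def2-TZVP//B3LYP-D3(BJ)/def2-SVP in the gas phase came out 21.7 kcal/mol too high. The path as a whole carries a reaction energy of -41.6 kcal/mol in electronic energy between the minima at the two ends of the path at ωB97M-V/def2-TZVP//B3LYP-D3(BJ)/def2-SVP in the gas phase.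

Now the geometry, one breaking bond at a time. I take the bond at the ester carbon. The path starts from C9-N6 at 1.53 Å at the reactant end of the path and reaches C9-N6 at 1.83 Å at the transition state. The forecast of 2.20 Å for C9-N6 came out 0.37 Å too long.

The other breaking bond sits at the far side of the bridge. The path starts from N8-C5 at 1.52 Å at the reactant end of the path and reaches N8-C5 at 1.75 Å at the transition state. The forecast of 1.90 Å for N8-C5 came out 0.15 Å too long, which counts as a hit. C9-N6 at the transition state, 1.83 Å, is longer than N8-C5, 1.75 Å.

Lengths alone leave one question open: how far has each bond come? For that I switch to bond orders. The charges are IAO charges and the bond orders are of Wiberg's kind, in the IAO basis, at B3LYP-D3(BJ)/def2-SVP. The optimised structure has a bond order of 0.57 for C9-N6 at the transition state beside a bond order of 0.64 for N8-C5. Around the ring I find a bond order of 1.24 for C9-N2, a bond order of 1.18 for C5-C1 and a bond order of 1.62 for C1-N2. The departing pair of nitrogens shows a bond order of 2.29 for N6-N8.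

Now the course of the step. Along the path the bonds change in one stage. The two breaking bonds show a synchronicity of 0.92 at the transition state. C9-N6 has covered 37% of the way to its product bond order at the transition state. N8-C5 has covered 31% of the way to its product bond order. The two breaking bonds have made 34% of their change in bond order on average.

Where does that place the saddle point on the path? The blind forecast that the transition state would be early holds: this is an early transition state.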